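On the left side of `COc1cc([C@H:6]2S[C@@H](C)C(=O)Nc3[nH]nc(C)c32)ccc1OCc1ccc(C)cc1.O=C1c2ccccc2C(=O)[N:8]1[O:9]>>COc1cc([C:6]2S[C@@H](C)C(=O)Nc3[nH]nc(C)c32)ccc1OCc1ccc(C)cc1.O=C1c2ccccc2C(=O)[N:8]1[OH:9]`, C6 carries H6, the ring sulfur, a carbon of the pyrazole ring and an aryl ring bearing a methoxy group and a methylbenzyloxy group. In the phthalimide oxyl, O9 is bonded to N8, and N8 stands between the two carbonyl groups. H6-O9 forms and C6-H6 breaks.

In kind, the step is a hydrogen atom transfer to the phthalimide N-oxyl radical.

The forecaster was given the drawings, the bonds that change, the method and the questions, and no number. The forecaster reasoned that the aryl ring, the ring sulfur and the pyrazole ring would all stabilise the carbon radical at C6. It reasoned that the electrophilic oxyl and the electron-rich substrate should be well matched, which should lower the barrier through polar charge transfer. The forecaster argued that spreading the radical over its neighbours would need a flattening at C6 that should be only partly reached at the saddle point. It thought that some binding between the partners would be lost there as well. The forecaster judged that some intrinsic barrier would remain from the heavy-atom reorganisation. It expected the step to release energy and the transition state to be somewhat early. The forecaster pictured C6-H6 moderately stretched there, with H6-O9 slightly longer than C6-H6.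

How far have the bonds moved at the transition state? The computation yields C6-H6 of length 1.09 Å at the reactant end of the path, and the saddle point shows lengths of 1.33 Å for H6-O9 and 1.25 Å for C6-H6 at the transition state. The guess of 1.30 Å for H6-O9 lay 0.03 Å too short. For the breaking bond, the forecast of 1.27 Å for C6-H6 turned out 0.02 Å too long. The new bond appears in the optimised structure with H6-O9 of length 0.98 Å at the product end of the path. Next door, the geometries carry N8-O9 at 1.25 Å at the reactant end, N8-O9 at 1.32 Å in the transition state and N8-O9 at 1.37 Å at the product end.

And how high is the climb? The scale is gas-phase electronic energy, from the complex of the two partners. OrbMol v2 (a neural network potential) produced geometries and energies. The potential was trained to match ωB97M-V/def2-TZVPD. A small network trained on similar steps at the potential's target DFT level corrected each electronic energy. The step needs a 13.4 kcal/mol barrier. The blind guess of 11.0 kcal/mol for the barrier turned out 2.4 kcal/mol too low. The step closes with a -6.9 kcal/mol reaction energy, from one end of the path to the other, with the products together as one complex. The barrier counts from one conformer and arrangement of the partners, and a lower one may exist. Electronic energies include no zero-point energy, while a hydrogen moves in this step. The drawing leaves out a hydrogen bond from the former H6 to a sulfur, present at the end. The saddle point lies below the separated partners.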